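`COC(=O)[C:5](C(C)=O)=[N+:3]=[N-:1].C/[CH:2]=[CH:7]\C=O`

Two new bonds have to be made here, C5-C2 and N1-C7, in the step `COC(=O)[C:5](C(C)=O)=[N+:3]=[N-:1].C/[CH:2]=[CH:7]\C=O>>COC(=O)[C@:5]1(C(C)=O)[N:3]=[N:1][C@H:7](C=O)[C@@H:2]1C`. C5-N3 drops to a single bond, and C2-C7 drops to a single bond as well. N3 stays bonded to N1 in the drawing on both sides.

Read the left side atom by atom, as you would at the board. C5 is the diazo carbon. It carries a methyl ester group and an acetyl group, and it is bonded to N3, which in turn is bonded to the end nitrogen N1. N3 carries the formal plus charge and N1 the formal minus charge. The other molecule is a small unsaturated aldehyde: C2 carries a methyl group, C7 carries the aldehyde group, and C2 and C7 are joined by the double bond.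

On the right side, the two molecules have become one five-membered ring. Walk round it and you meet C5, N3, N1, C7 and C2 in turn, then C5 again. N3 and N1 stand side by side, joined by a double bond as drawn. C5 holds both the ester and the acetyl group, C7 the aldehyde group, and C2 the methyl group. All three of these ring carbons are drawn as stereocentres.

The step drawn here, read from left to right, is a 1,3-dipolar cycloaddition of a diazo compound to an alkene.

The drawing gives me the bonds; it gives me no energies. The setting, unless another is named: electronic energy, B3LYP-D3(BJ)/def2-SVP, the gas phase, with a barrier measured from the complex of the two partners. Bond orders are Wiberg bond orders in the IAO basis.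

Look at C5 and C2, and at N1 and C7. 1% into the stretch of the path in which the bonds change, the electronic energy at B3LYP-D3(BJ)/def2-SVP in the gas phase stands at 10.2 kcal/mol above the complex of the two partners; C5-C2 is 2.63 Å long (bond order 0.06), N1-C7 is 2.59 Å long (0.04).

How high does the step go? The calculation has a barrier that comes to 25.1 kcal/mol above the complex of the two partners, in electronic energy at B3LYP-D3(BJ)/def2-SVP in the gas phase. Recomputed on the same structures, the step comes out with a barrier that comes to 26.6 kcal/mol above the complex of the two partners, in electronic energy at ωB97M-V/def2-TZVP//B3LYP-D3(BJ)/def2-SVP in the gas phase.

Where does the transition state lie? The transition state lies at 48% of the stretch of the path in which the bonds change. The path runs in one stage.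

How far have the forming bonds come there? Early or late is judged here by the bond orders: on average the two forming bonds have come 44% of their way at the transition state (early under 40%, late over 60%), which makes it central; the place on the way, in per cent of the stretch, is a second measure.

Now C5 and C2 again, and N1 and C7. 49% into the stretch of the path in which the bonds change, the electronic energy at B3LYP-D3(BJ)/def2-SVP in the gas phase stands at 25.1 kcal/mol above the complex of the two partners; C5-C2 is 2.07 Å long (bond order 0.48), N1-C7 is 2.11 Å long (0.41). At 49% of that stretch the path is not yet at its end: the energy there lies 29.5 kcal/mol above the minimum at the product end of the path. The step has a -4.4 kcal/mol reaction energy between the minima at the two ends of the path, in electronic energy at B3LYP-D3(BJ)/def2-SVP in the gas phase. On the same geometries the more reliable ωB97M-V/def2-TZVP gives this step a reaction energy of -14.1 kcal/mol.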